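`CS[C:7]1=[C:10](C)[C@@:8]2(C(F)(F)F)[C:1](=O)[O:11][C@@H:6]1[CH:3]=[CH:5]2`

A trifluoromethyl group sits on C8 and one hydrogen on C6, and these two carbons are the bridgeheads of the reactant in `CS[C:7]1=[C:10](C)[C@@:8]2(C(F)(F)F)[C:1](=O)[O:11][C@@H:6]1[CH:3]=[CH:5]2>>O=[C:1]=[O:11].CS[c:7]1[cH:6][cH:3][cH:5][c:8](C(F)(F)F)[c:10]1C`. The step drawn here, read from left to right, is a retro-Diels-Alder loss of carbon dioxide from the bicyclic adduct of a 2-pyrone and an alkyne. Three bridges of two atoms each join C8 to C6. One is the lactone unit: C1 is bonded to C8 and carries the carbonyl oxygen, and O11 links C1 to C6. Another is the double bond C10-C7, where C10 is bonded to C8 and bears a methyl group, and C7 is bonded to C6 and bears a methylthio group through its sulfur. The remaining bridge is the double bond C5-C3, where C5 is bonded to C8, C3 is bonded to C6, and each of the two carries one hydrogen. Two bonds break in the step: C8-C1 breaks and C6-O11 breaks. These two breaks release C1 and O11 as carbon dioxide, in which O11-C1 rises to a double bond. No new sigma bond is drawn. The carbons C8, C10, C7, C6, C3 and C5 already form a ring of six in the reactant, and in the product that ring is a benzene ring. There C8-C10, C8-C5, C6-C7 and C3-C6, drawn single in the reactant, and C10-C7 and C5-C3, drawn double in the reactant, are drawn as benzene ring bonds. Nothing was optimised in a solvent model: the gas-phase geometries are kept, and the energy in such a model is computed on them as they are; the zero of every barrier is the reactant at its lowest located minimum; one level serves throughout, B3LYP-D3(BJ)/def2-SVP, and the energies are electronic. In the gas phase this step's barrier is 16.3 kcal/mol; in a conductor-like polarizable continuum model of acetonitrile it is 14.8 kcal/mol, a shift of -1.5 kcal/mol with the change of medium. Among the steps counted for the class, 367 in all, the shifts centre on a median of -1.0 kcal/mol, with eight of ten inside -1.8 kcal/mol to -0.2 kcal/mol; this step is one of the counted; it lies within that span. Should a further step of the class come up, take 1.0 kcal/mol off its barrier in the gas phase to estimate the one in the conductor-like model of acetonitrile; the margin on that is 0.8 kcal/mol (so far does the span reach from its median); that margin is on the change of medium alone; the margin of this class is larger than half of its median shift (0.8 kcal/mol against 1.0 kcal/mol): in eight of ten counted steps the barrier shifts the same way, by -1.8 kcal/mol at one end and -0.2 kcal/mol at the other. With this step's own numbers the rule reads 16.3 kcal/mol less 1.0 kcal/mol, or 15.3 kcal/mol, and the calculation in the conductor-like model of acetonitrile has 14.8 kcal/mol, so that 0.5 kcal/mol lies between the two, inside the margin; without the 1.0 kcal/mol of the rule the gap is 1.5 kcal/mol.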